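Bonds to make in `COC(=O)[C:3](C#N)=[N+:8]=[N-:5].CCS(=O)(=O)[C:6]#[N:2]>>CCS(=O)(=O)[C:6]1=[N:2][N:5]=[N:8][C@@:3]1(C#N)C(=O)OC`: C3-C6 and N5-N2.

As drawn, from left to right, this step is a 1,3-dipolar cycloaddition of a diazo compound to a nitrile.

The diazo compound is the left-hand molecule. Its C3 carries no hydrogen: the substituents on it are a methyl ester group and a cyano group, each joined through its own carbon, and its remaining link is the double bond to N8. N8 bears the formal positive charge, and N5, at the far end of the chain, bears the formal negative charge. The nitrile is the right-hand molecule: a sulfonyl sulfur with two oxygens and an ethyl group is joined to C6, and C6 is triply bonded to N2. The cyano group on C3 is a carbon-nitrogen triple bond as well, but it carries no label and stands unchanged on both sides of the arrow; the reacting triple bond is C6-N2.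

C3 joins C6 in the new bond C3-C6, and N5 joins N2 in the new bond N5-N2. No bond breaks as drawn. C3-N8 drops to a single bond. C6-N2 drops to a double bond. N8-N5 is drawn double on both sides of the arrow.

What is new in the product is a five-membered ring of C3, C6, N2, N5 and N8, drawn with no formal charges. C3 is a stereocentre, drawn as one configuration, and bears the ester and cyano groups beside its two ring bonds. C6 keeps the ethylsulfonyl group.

B3LYP-D3(BJ)/def2-SVP, gas phase, for energies, geometries and harmonic frequencies alike; in this class two molecules meet at the saddle point, and both barriers count from the separated molecules.

Vibrations keep half a quantum each even at absolute zero: the zero-point energy; its change on the way to the saddle point goes into the barrier.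

The barrier goes from 11.6 kcal/mol in electronic energy to 12.3 kcal/mol with zero-point energy: by +0.7 kcal/mol.

In the 47 reactions counted for this class the median correction is +1.4 kcal/mol, four in five from +0.9 kcal/mol to +1.8 kcal/mol.

What to try on a further reaction of the class: add 1.4 kcal/mol, allow a margin of 0.5 kcal/mol; at least four cases in five stayed inside that.

11.6 kcal/mol plus 1.4 kcal/mol makes 13.0 kcal/mol; computed: 12.3 kcal/mol; the gap, 0.7 kcal/mol, lies outside the margin.

How often such an estimate holds was counted on some computed cases of the class; for further cases it may hold less often.

On the same geometries the more reliable ωB97M-V/def2-TZVP gives this step an electronic barrier of 20.1 kcal/mol.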